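Which groups sit at the reacting atoms? In the five-membered ring of `CC(C)[C:8]1=[C:2](C(C)(C)C)[O:3][C:5](=[O:6])[C:7]1=[O:10]`, C2 bears a tert-butyl group and C8 an isopropyl group, while C5 and C7 each carry a carbonyl oxygen, O6 and O10. The reaction as drawn is `CC(C)[C:8]1=[C:2](C(C)(C)C)[O:3][C:5](=[O:6])[C:7]1=[O:10]>>CC(C)[C:8]([C:2](C(C)(C)C)=[O:3])=[C:7]=[O:10].[C-:5]#[O+:6]`.

The step drawn here, read from left to right, is a loss of carbon monoxide from a furan-2,3-dione to an alpha-oxoketene.

What holds C5 in the ring? Two single bonds do: O3-C5 to the ring oxygen and C5-C7 to the neighbouring carbonyl carbon. Both break in this step, and no new bond joins two atoms that were apart.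

What becomes of C5 and O6? These two atoms make up the whole of the small product, `[C-:5]#[O+:6]`, with a formal negative charge on C5 and a formal positive charge on O6. C5-O6 rises to a triple bond.

What is new in the larger product, `CC(C)[C:8](=[C:7]=[O:10])[C:2](=[O:3])C(C)(C)C`? It is an open chain. O3-C2 rises to a double bond, and C2 bears O3 as a ketone oxygen beside its tert-butyl group. C8-C2 drops to a single bond. C7-C8 rises to a double bond, and C7, the ketene carbon, is bonded to C8 and O10 alone.

The two barriers are taken from the reactant at its lowest located minimum; one level serves throughout, B3LYP-D3(BJ)/def2-SVP, for geometries and harmonic frequencies too; free energies are for an ideal gas at 1 atm, 298.15 K; in this class one molecule passes through the saddle point.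

Zero-point energy, thermal enthalpy and entropy all change on the way up; the first two changes, and minus the temperature times the third, make the electronic barrier a free energy of activation.

This step's barrier: 34.6 kcal/mol in electronic energy, 30.3 kcal/mol in free energy; the correction is -4.3 kcal/mol.

Over 337 counted steps of the class: a median correction of -4.1 kcal/mol, -4.5 kcal/mol to -3.2 kcal/mol for four in five; this step's correction lies inside that range.

For a further step of the class: its electronic barrier less 4.1 kcal/mol, margin 0.9 kcal/mol: enough in at least four of five counted steps.

Applied here the rule yields 30.5 kcal/mol, the calculation 30.3 kcal/mol; that leaves 0.2 kcal/mol, which is inside the margin.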